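One bond has to be made and one has to be broken in `CC[S@:5](=O)[O:3][CH2:1][C:6]#[C:4]c1ccccc1>>CC[S@:5](=O)(=[O:3])[C:4](c1ccccc1)=[C:6]=[CH2:1]`: C4-S5 forms, and C1-O3 breaks. The step drawn here, read from left to right, is a [2,3] rearrangement of a propargyl sulfinate to an allenyl sulfone.

In the reactant, the sulfur S5 carries an ethyl group, a doubly bonded oxygen and O3, and O3 links S5 to the methylene carbon C1. C1 is attached to C6, C6 is joined by a triple bond to C4, and C4 bears the phenyl ring. In the product, S5 is bonded directly to C4, keeps its ethyl group, and holds both oxygens by double bonds. C1 is now a terminal methylene carbon, doubly bonded to C6, and C6 is doubly bonded to C4, which still bears the phenyl ring, so the three carbons form an allene. The drawings also differ at C6-C1 and O3-S5, each single on the left and double on the right, and at C4-C6, triple on the left and double on the right. S5 and C4 are linked through O3, C1 and C6 in the reactant, and at the transition state these reacting atoms form a ring of five atoms.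

Following the step means following distances, energies and bond orders along the path. Throughout, energies are given in electronic energy at B3LYP-D3(BJ)/def2-SVP in the gas phase and a barrier is counted from the minimum at the reactant end of the path, unless something else is named. For the bonds, by bond order is meant the Wiberg bond order in the IAO basis. On the computed path, the pairs to watch are C4 with S5 and C1 with O3: the point at 3% of the stretch of the path in which the bonds change has an electronic energy at B3LYP-D3(BJ)/def2-SVP in the gas phase of 19.1 kcal/mol above the minimum at the reactant end of the path, with 2.58 Å for C4-S5 (bond order 0.06), 1.46 Å for C1-O3 (0.91).

Where does the transition state lie on this path? The transition state lies at 50% of the stretch of the path in which the bonds change. As for its character, early or late is judged here by the bond orders: on average the two forming and breaking bonds have come 54% of their way at the transition state (early under 40%, late over 60%), which makes it central; the place on the way, in per cent of the stretch, is a second measure. How high is the transition state above the reactant? The calculation gives a barrier of 31.5 kcal/mol above the minimum at the reactant end of the path, in electronic energy at B3LYP-D3(BJ)/def2-SVP in the gas phase. Beside it stands a barrier of 27.0 kcal/mol above the minimum at the reactant end of the path, in electronic energy at ωB97M-V/def2-TZVP//B3LYP-D3(BJ)/def2-SVP in the gas phase.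

Which of the two drawn bonds has come further at the transition state, C4-S5 or C1-O3? At the transition state, C4-S5 is further along than C1-O3. And do these two bonds change together or one after the other? Along the path C1-O3 lags behind C4-S5. C4-S5 reaches half of its change at 35% of the stretch of the path in which the bonds change, and C1-O3 reaches half of its change at 61% of that stretch. Along the path the bonds change in one stage.

The bond to look at now is C1-O3, with C4-S5 beside it: the point at 74% of the stretch of the path in which the bonds change has an electronic energy at B3LYP-D3(BJ)/def2-SVP in the gas phase of 23.5 kcal/mol above the minimum at the reactant end of the path, with 1.92 Å for C4-S5 (bond order 0.66), 2.07 Å for C1-O3 (0.21). The path goes on beyond the point at 74% of that stretch: the energy there is still 24.1 kcal/mol above the minimum at the product end of the path. For the whole step, the calculation finds a reaction energy that comes to -0.6 kcal/mol between the minima at the two ends of the path, in electronic energy at B3LYP-D3(BJ)/def2-SVP in the gas phase. A basis as small as def2-SVP describes oxidised sulfur poorly. With the geometries unchanged, a better level, ωB97M-V/def2-TZVP, gives this step a reaction energy of -12.3 kcal/mol.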